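`CC(C)/[CH:1]=[S+:5]/[O-:8].c1coc([CH:7]=[CH2:9])c1>>CC(C)[C@@H:1]1[S:5][O:8][CH2:9][C@H:7]1c1ccco1`

`CC(C)/[CH:1]=[S+:5]/[O-:8].CN(C)C(=O)[CH:7]=[CH2:9]>>CC(C)[C@@H:1]1[S:5][O:8][CH2:9][C@H:7]1C(=O)N(C)C`

The two reactions drawn here belong to one class: read from left to right, each is a 1,3-dipolar cycloaddition of a sulfine (a thiocarbonyl oxide) to an alkene.

Both reactions start from the same sulfine, and I read it as a chain of three atoms: C1, which carries an isopropyl group and one hydrogen, is double-bonded to S5, and S5 is bonded to O8. S5 carries a formal positive charge, O8 a formal negative one. The alkene in each reaction has a terminal methylene, C9, double-bonded to C7, and C7 carries one hydrogen and the varied group. In both reactions two new bonds form: C1-C7 and O8-C9. C1-S5 drops to a single bond, and C7-C9 drops to a single bond. As drawn, no bond breaks outright, and the product has no formal charges. The one thing changed is the group on C7, an atom that gains a bond. In the 2-furyl member that group is a furan ring, joined through the carbon next to its oxygen. In the dimethylcarbamoyl member it is an amide, joined through its carbonyl carbon, with two methyl groups on the nitrogen. Each product is a saturated five-membered ring, running C1, S5, O8, C9, C7, with the isopropyl group on C1 and the varied group on C7.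

The barriers are told in electronic energy, in the gas phase; no lower barrier is named where the two lie within 1.0 kcal/mol; no structure is optimised anew for either level: the geometries are those of B3LYP-D3(BJ)/def2-SVP; for either member a barrier is the height above the separated molecules. The members are compared by their exo transition states, and the endo ones are left out. The 2-furyl member comes to a barrier of 9.8 kcal/mol at B3LYP-D3(BJ)/def2-SVP, the dimethylcarbamoyl member to one of 5.6 kcal/mol; the dimethylcarbamoyl member's is the lower by 4.2 kcal/mol. At B3LYP-D3(BJ)/def2-TZVP one finds a barrier of 19.0 kcal/mol for the 2-furyl member and of 15.5 kcal/mol for the dimethylcarbamoyl member; between the two lies a gap of 3.5 kcal/mol, the dimethylcarbamoyl member being the lower. From B3LYP-D3(BJ)/def2-SVP to B3LYP-D3(BJ)/def2-TZVP the 2-furyl member's barrier moves by +9.2 kcal/mol and the dimethylcarbamoyl member's by +9.9 kcal/mol; taken as the dimethylcarbamoyl member's barrier less the 2-furyl member's, the gap is -4.2 kcal/mol at B3LYP-D3(BJ)/def2-SVP and -3.5 kcal/mol at B3LYP-D3(BJ)/def2-TZVP, a move of 0.7 kcal/mol. For the 436 pairs counted in this class, which 356 reactions make up, barriers move by 9.1 kcal/mol in the median, gaps by 0.9 kcal/mol, each taken without its sign; in eight of ten pairs the gap moves by 1.5 kcal/mol at most; 297 of the pairs have a gap that is called at B3LYP-D3(BJ)/def2-SVP: at B3LYP-D3(BJ)/def2-TZVP the order is kept in 243 of these, turned round in none and too close to call in 54; the count holds this pair too. Turning to a further pair of the class, the gap at B3LYP-D3(BJ)/def2-TZVP is usually found within 1.5 kcal/mol of the gap at B3LYP-D3(BJ)/def2-SVP; a single barrier is another matter: its median move, 9.1 kcal/mol, is at least twice the gap's, 0.9 kcal/mol; what is counted is how the change of level carries through a pair, not the error of either level. Worked on this pair: a move of 0.7 kcal/mol, within the 1.5 kcal/mol that eight of ten keep; the order of the two holds, with the dimethylcarbamoyl member the lower at B3LYP-D3(BJ)/def2-SVP as at B3LYP-D3(BJ)/def2-TZVP.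

How often such an estimate holds was counted on some computed cases of the class; for further cases it may hold less often.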